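`[c:2]1([c:4](cc(c[c:3]1[O:10]C)OC)[O:5]C)-[c:12]1[c:7](c(=O)[c:1]1=[O:11])-[c:9]1[cH:8]cc(OC)c[cH:6]1`

Whichever side of this step you stand on, the same bonds hold: a four-membered ring bears carbonyl groups on C1 and its neighbour, a trimethoxyphenyl ring on C12 and a methoxyphenyl ring on C7. You asked what it costs to swing the trimethoxyphenyl ring, and here is the molecule: `[c:2]1([c:4](cc(c[c:3]1[O:10]C)OC)[O:5]C)-[c:12]1[c:7](c(=O)[c:1]1=[O:11])-[c:9]1[cH:8]cc(OC)c[cH:6]1`. Both geometries and energies rest on a neural network potential, OrbMol v2. The moving part is C12-C2, the bond from the four-membered ring to the trimethoxyphenyl ring. The step is a biaryl-type turn through the plane. Around C12-C2, C1 bears a carbonyl oxygen, C7 bears an aryl ring, C3 bears a methoxy group and C4 bears a methoxy group. The third methoxy group of that ring sits across from C2, and the other aryl ring carries its methoxy group across from C9.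

The forecaster saw an electron-rich ring joined to an electron-poor dione and reasoned that conjugation from the methoxy oxygens through C2 and C12 into the carbonyl at C1 favoured a near-flat arrangement, but was mistaken about which carbonyl: that conjugation runs on through C7 into the other one. The forecaster judged the crowding milder than in a biphenyl, as the wide exterior angles of the four-membered ring splayed its substituents away from C3 and C4. Still, O5 was thought to meet O11 in the flat form, and O10 to press against the ring at C9 and its H8, which the forecaster took for the worse contact. That reasoning led to a minimum with the trimethoxyphenyl ring moderately turned and the methoxyphenyl ring flatter. Crossing the plane then seemed only to require removing that moderate twist, with conjugation improving along the way and offsetting part of the strain. The neighbouring ring could also turn aside to ease the O10 contact, and the forecaster settled on a small barrier.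

Now the calculation, read in the order of the motion: the twist first, the edges next, the energy last. The potential approximates ωB97M-V/def2-TZVPD. At the outset the twist about C12-C2 is about 50°, at the top 9°, at the finish about 50°. The guess for the twist at the start, 38°, lay about 12° too narrow. C12-C2 keeps the value 1.45 Å from start to end, and the angle C7-C12-C2 is 135° at the outset, 137° at the top and 135° at the finish. At the top C7 faces C3 and C1 faces C4. The torsion C7-C12-C2-C4 is 170° at the top. On the edge where C7 faces C3, the closest contact at the top is H8···O10 at 2.71 Å, and where C1 passes C4, the nearest approach is O11···O5 at 2.64 Å. By these distances the tighter contact at the top is O11···O5, not the O10 contact that the forecaster took for the worse. C9-C7 turns as well on the way. Now for your question, the cost of the turn. Values are gas-phase electronic energy, measured from the starting form. The calculation gives a barrier of 10.0 kcal/mol. One initial conformer stands behind the barrier. The end minus the start is 0.5 kcal/mol, too little to call one the lower. The guess for the barrier, 3.0 kcal/mol, came out 7.0 kcal/mol too low. A turn in the opposite sense is equivalent in the drawing, as one ring is symmetric about the axis, and was not computed.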